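`CCO[C@@:8]1(C)[O:2][O:5][O:3][CH2:7]1`

C8-C7, O5-O3, C8-O2 and O3-C7 are the four bonds that change in `CCO[C@@:8]1(C)[O:2][O:5][O:3][CH2:7]1>>[O:3]=[CH2:7].CCO/[C:8](C)=[O+:2]/[O-:5]`. The step drawn here, read from left to right, is a cycloreversion of a primary ozonide to a carbonyl oxide and a carbonyl compound.

The starting material is a five-membered ring with three oxygens in a row and two carbons. Going round it, C8 is bonded to O2, O2 to O5, O5 to O3, O3 to C7, and C7 back to C8. Outside the ring, C8 carries an ethoxy group and a methyl group. That gives C8 four different neighbours, and the drawing marks it as a stereocentre. C7 carries two hydrogens and nothing else. The three oxygens carry nothing outside the ring, and O5, the middle one, has O2 and O3 as its neighbours. No reagent is drawn beside the ring: one molecule gives two.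

Two bonds have to go. C8-C7 breaks, and that is the one carbon-carbon bond of the ring. O5-O3 breaks, and that parts the oxygen chain between its middle atom and O3. These two cuts split the ring into one fragment with C7 and O3 and another with C8, O2 and O5. Nothing has to be joined between atoms that were apart: each fragment is held by bonds that the ring already had. No hydrogen moves, and the ethoxy and methyl groups stay on C8.

What is new in the products is two double bonds and a pair of charges. O3-C7 rises to a double bond, and this gives formaldehyde, with its two hydrogens on C7. C8-O2 rises to a double bond in the carbonyl oxide, and C8, with three neighbours now, is not a stereocentre. The ring carried no formal charges, and in the carbonyl oxide O2 bears a formal positive charge and O5, now a terminal atom, a formal negative charge.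

Counted from the reactant at its lowest located minimum; in this class one molecule passes through the saddle point; all at B3LYP-D3(BJ)/def2-SVP, geometries and harmonic frequencies too, as an ideal gas at 298.15 K and 1 atm. The Gibbs free energy of activation is the electronic barrier plus the changes in zero-point energy and thermal enthalpy, plus the entropy term, which is minus the temperature times the change in entropy. A correction of -1.6 kcal/mol leads from 14.9 kcal/mol in electronic energy to 13.3 kcal/mol in free energy. Four in five of 32 counted reactions of the class show a correction from -2.5 kcal/mol to -1.6 kcal/mol, median -2.1 kcal/mol; here it lies at the upper end of that range. What to try on a further reaction of the class: take off 2.1 kcal/mol, allow a margin of 0.5 kcal/mol; at least four cases in five stayed inside that. Here: 12.8 kcal/mol with the median correction, 13.3 kcal/mol by the calculation: 0.5 kcal/mol apart, inside the margin.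

How often such an estimate holds was counted on some computed cases of the class; for further cases it may hold less often.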